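I look at what is drawn: `Cl[C:5]1=[CH:1][CH2:8][N:2]=[N:4][C@@H:3]1c1ccccc1>>Cl/[C:5]([CH:1]=[CH2:8])=[CH:3]\c1ccccc1.[N:2]#[N:4]`. C3 carries the phenyl group and one hydrogen. C5, its neighbour, carries the chlorine. C1 has one hydrogen, and C8 is a methylene end. The ring has six atoms, and N2 and N4 sit in it as a double bond.

Now the changes. C8-N2 breaks and C3-N4 breaks. C8-C1 rises to a double bond, C5-C3 rises to a double bond, and C1-C5 drops to a single bond. N2 and N4 leave as `N#N`, and the diene `C=C/C(Cl)=C/c1ccccc1` stays. As drawn, from left to right, this step is a retro-Diels-Alder loss of dinitrogen from a 3,6-dihydropyridazine to a diene.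

How high is the barrier, and where do the products lie? The forecaster reasoned that the phenyl group on C3 would lower the barrier somewhat. It reasoned that the stability of the departing dinitrogen would keep the barrier in check. The forecaster argued that dinitrogen release and the conjugated diene would carry the reaction down in energy. It thought that the phenyl group would add to that gain through its conjugation.

Now I need a scale. Energies are given in electronic energy at ωB97M-V/def2-TZVP//B3LYP-D3(BJ)/def2-SVP in the gas phase, unless something else is named, and a barrier is counted from the reactant at its lowest located minimum. The calculation finds a barrier in electronic energy above the reactant at its lowest located minimum at ωB97M-V/def2-TZVP//B3LYP-D3(BJ)/def2-SVP in the gas phase that comes to 10.7 kcal/mol. The blind forecast of 30.0 kcal/mol for the barrier in electronic energy above the reactant at its lowest located minimum at ωB97M-V/def2-TZVP//B3LYP-D3(BJ)/def2-SVP in the gas phase came out 19.3 kcal/mol too high.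

Now I change the kind of energy and keep the saddle point. Next comes a barrier in electronic energy with zero-point energy above the reactant at its lowest located minimum at ωB97M-V/def2-TZVP//B3LYP-D3(BJ)/def2-SVP in the gas phase that comes to 8.7 kcal/mol. The enthalpy of activation is the heat content of the saddle point minus that of the reactant, thermal terms included. Enthalpy brings a barrier in enthalpy above the reactant at its lowest located minimum at ωB97M-V/def2-TZVP//B3LYP-D3(BJ)/def2-SVP in the gas phase that comes to 8.8 kcal/mol. Free energy brings a barrier in free energy (harmonic, 1 atm) above the reactant at its lowest located minimum at ωB97M-V/def2-TZVP//B3LYP-D3(BJ)/def2-SVP in the gas phase that comes to 8.9 kcal/mol. Then I note a barrier in free energy (low modes after Grimme, 1 atm) above the reactant at its lowest located minimum at ωB97M-V/def2-TZVP//B3LYP-D3(BJ)/def2-SVP in the gas phase that comes to 8.7 kcal/mol. The standard state closes this part, with a barrier in free energy (harmonic, 1 M) above the reactant at its lowest located minimum at ωB97M-V/def2-TZVP//B3LYP-D3(BJ)/def2-SVP in the gas phase that comes to 8.9 kcal/mol and a barrier in free energy (low modes after Grimme, 1 M) above the reactant at its lowest located minimum at ωB97M-V/def2-TZVP//B3LYP-D3(BJ)/def2-SVP in the gas phase that comes to 8.7 kcal/mol.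

Now I hold the geometries and change the method. With the saddle point and the minima on both sides kept as optimised at B3LYP-D3(BJ)/def2-SVP, the barrier in electronic energy above the reactant at its lowest located minimum in the gas phase comes to 7.5 kcal/mol at B3LYP-D3(BJ)/def2-SVP, 5.6 kcal/mol at B3LYP/6-31G(d), 11.0 kcal/mol at PBE0-D3(BJ)/def2-SVP, 11.3 kcal/mol at ωB97X-D/def2-TZVP and 10.7 kcal/mol at ωB97M-V/def2-TZVP. I take the shifts one at a time. Set against B3LYP-D3(BJ)/def2-SVP, B3LYP/6-31G(d)//B3LYP-D3(BJ)/def2-SVP lowers the barrier, counted from the reactant at its lowest located minimum, by 1.9 kcal/mol, both in electronic energy in the gas phase. On to the next: set against B3LYP-D3(BJ)/def2-SVP, PBE0-D3(BJ)/def2-SVP//B3LYP-D3(BJ)/def2-SVP raises the barrier, counted from the reactant at its lowest located minimum, by 3.5 kcal/mol, both in electronic energy in the gas phase. And the third: set against B3LYP-D3(BJ)/def2-SVP, ωB97X-D/def2-TZVP//B3LYP-D3(BJ)/def2-SVP raises the barrier, counted from the reactant at its lowest located minimum, by 3.8 kcal/mol, both in electronic energy in the gas phase.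

Continuum solvent comes last. Going from the gas phase to a conductor-like polarizable continuum model of acetonitrile at B3LYP-D3(BJ)/def2-SVP, in electronic energy, moves the barrier, counted from the reactant at its lowest located minimum, by 0.3 kcal/mol, which counts as about the same, and going from the gas phase to the SMD (solvation model based on density) continuum model of acetonitrile at B3LYP-D3(BJ)/def2-SVP, in electronic energy, moves the barrier, counted from the reactant at its lowest located minimum, by 0.9 kcal/mol, which counts as about the same. Going from the gas phase to a conductor-like polarizable continuum model of toluene at B3LYP-D3(BJ)/def2-SVP, in electronic energy, moves the barrier, counted from the reactant at its lowest located minimum, by 0.3 kcal/mol, which counts as about the same, and going from the gas phase to the SMD (solvation model based on density) continuum model of toluene at B3LYP-D3(BJ)/def2-SVP, in electronic energy, moves the barrier, counted from the reactant at its lowest located minimum, by 0.8 kcal/mol, which counts as about the same.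

Where does the step lead? I read a reaction energy of -37.1 kcal/mol in electronic energy between the minima at the two ends of the path at B3LYP-D3(BJ)/def2-SVP in the gas phase. The step carries a reaction energy of -38.9 kcal/mol in electronic energy between the minima at the two ends of the path at ωB97M-V/def2-TZVP//B3LYP-D3(BJ)/def2-SVP in the gas phase. The separated molecules give a reaction energy of -39.5 kcal/mol in electronic energy between the separate, relaxed molecules of the two sides at ωB97M-V/def2-TZVP//B3LYP-D3(BJ)/def2-SVP in the gas phase. The blind forecast of -50.0 kcal/mol for the reaction energy in electronic energy between the separate, relaxed molecules of the two sides at ωB97M-V/def2-TZVP//B3LYP-D3(BJ)/def2-SVP in the gas phase came out 10.5 kcal/mol too low.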